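The bonds to be made in `[CH:3]#[N+:6][S-:9].c1cc([C:7]2=[CH:1]CCC2)co1>>c1cc([C@:7]23CCC[C@H:1]2[CH:3]=[N:6][S:9]3)co1` are C3-C1 and S9-C7. The step drawn here, read from left to right, is a 1,3-dipolar cycloaddition of a nitrile sulfide to an alkene. The nitrile sulfide `[CH:3]#[N+:6][S-:9]` is the unsubstituted member: C3 carries one hydrogen and is triply bonded to N6, which bears the formal positive charge, and S9, bound to N6, bears the formal negative charge. The alkene `[CH:1]1=[C:7](c2ccoc2)CCC1` is a cyclopentene with its double bond C1-C7 inside the carbocycle. C1 carries one hydrogen, and C7 carries a furan ring, attached through a beta carbon of that ring. The new bond C3-C1 joins the carbon end of the nitrile sulfide to the hydrogen-bearing alkene carbon, and the new bond S9-C7 joins the sulfur end to the furan-bearing alkene carbon. C1-C7 drops to a single bond, and C3-N6, triple in the reactant, is a double bond in the product `[CH:3]1=[N:6][S:9][C@@:7]2(c3ccoc3)CCC[C@@H:1]12`. The product is drawn with no formal charges. In it, C3, N6, S9, C7 and C1 make up a new five-membered ring, which shares C1-C7 with the carbocycle. Both C7 and C1 are drawn as stereocentres. Every structure stays as optimised in the gas phase; a solvent model changes the energy alone; every barrier is taken from the separated molecules; the level is B3LYP-D3(BJ)/def2-SVP throughout, and the kind of energy is electronic. In the gas phase this step's barrier is 3.3 kcal/mol; in a conductor-like polarizable continuum model of acetonitrile it is 4.9 kcal/mol: a change of +1.6 kcal/mol. Among the steps counted for the class, 570 in all, the barrier shifts by a median of +2.6 kcal/mol, in eight of ten steps by +1.7 kcal/mol to +4.4 kcal/mol; this step belongs to those counted and lies below that span. When a further step of the class is taken up, the class's rule gives that step's barrier in the conductor-like model of acetonitrile as the one in the gas phase plus 2.6 kcal/mol; the margin on that is 1.8 kcal/mol, the span's greatest distance from the median; that margin is on the change of medium alone; more than half of the median shift is margin here (1.8 kcal/mol of 2.6 kcal/mol): the direction carries to a further step, the size much less so. Carried out on this step, the rule gives 3.3 kcal/mol plus 2.6 kcal/mol, that is 5.9 kcal/mol, while the conductor-like model of acetonitrile gives 4.9 kcal/mol; the two lie 1.0 kcal/mol apart, inside the margin; had nothing been added, 1.6 kcal/mol would lie between the two; a step past the span's end nearer the median may still be inside the margin, which goes by the longer side.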